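The forecaster could see the structures. It could see the bonds that change, the level and the medium. It could see no number from the calculation. I read the same drawing and commit to it: `CC(C)C[N+:11]#[C-:1].Cl[c:8]1[n:4][n:10][c:5](Cl)[n:9][n:3]1>>CC(C)C[N:11]=[C:1]1[C@@:8]2(Cl)[N:4]=[N:10][C@:5]1(Cl)[N:9]=[N:3]2`

As drawn, from left to right, this step is a [4+1] cycloaddition of an isocyanide to a 1,2,4,5-tetrazine.

Partner A is `[C-:1]#[N+:11]CC(C)C`, which bears C1 and N11, and partner B is `Cl[c:8]1[n:4][n:10][c:5](Cl)[n:9][n:3]1`, which bears N3, N4, C5, C8, N9 and N10.

C1 is the terminal carbon of partner A. It carries a formal negative charge, and N11 carries a formal positive one. Partner B is a six-membered ring of four nitrogens and two carbons. C8 and C5 each bear a chlorine and sit across the ring from each other. Two bonds form, C1-C8 and C1-C5, and both end on C1. In the product C1 bridges C8 and C5. C1-N11 is drawn double there. N3-N9 and N10-N4 rise to double bonds. C8-N3, C8-N4, N9-C5 and C5-N10 drop to single bonds.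

Now the forecaster's route. The forecaster reasoned that C1 would act like a carbene carbon through its lone pair. It argued that the chlorines would make C5 and C8 strongly electrophilic. The forecaster assumed that two equivalent ring carbons would give two forming bonds of equal length. Both bonds should stay long at the transition state, since the ring would have to pucker and the isocyanide would have to bend at nitrogen. The forecaster judged that such lengths would mean a central transition state. For the barrier, it reasoned that pyramidalization at C5 and C8 would cost energy. It thought that charge transfer into the chlorinated ring would help.

Now I turn to the calculation. I start at the saddle point, which has a single imaginary frequency of 317i cm-1. The path has a single stage.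

How far apart are the reacting carbons there? The optimised structure has C1-C8 at 2.01 Å at the transition state. The forecast of 2.20 Å for C1-C8 was 0.19 Å too long. The other forming bond shows C1-C5 at 2.02 Å, and the forecast of 2.20 Å for C1-C5 was 0.18 Å too long. I need the end point for scale. The product end of the path has C1-C8 at 1.58 Å at the product end of the path and C1-C5 at 1.57 Å.

Lengths alone are a poor ruler, so I switch to bond orders. By bond order is meant the Wiberg bond order in the IAO basis, by charge the IAO charge, at B3LYP-D3(BJ)/def2-SVP. The saddle point carries a bond order of 0.39 for C1-C8 at the transition state and a bond order of 0.38 for C1-C5. The two forming bonds have made 45% of their change in bond order on average. On the position of the saddle point along the path, the blind forecast that the transition state would be central holds: the transition state is central.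

Do the two new bonds share the work? At the transition state, C1-C8 and C1-C5 are about equally far along, with a synchronicity of 0.98 at the transition state. The imaginary mode agrees in its own terms: C1-C8 makes up 52% of the stretching of the two forming bonds in the imaginary mode.

The ring is on its way too. Its nitrogen pairs show a bond order of 1.57 for N3-N9 at the transition state and a bond order of 1.62 for N10-N4.

Which way does charge go? The gap from the HOMO of partner B to the LUMO of partner A at B3LYP-D3(BJ)/def2-SVP, 7.8 eV, is larger than the gap from the HOMO of partner A to the LUMO of partner B at B3LYP-D3(BJ)/def2-SVP, 4.4 eV. Partner A has given up 0.27 e of charge at the transition state, and partner B has taken up 0.27 e of charge at the transition state.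

Energies come now. Here the level is ωB97M-V/def2-TZVP//B3LYP-D3(BJ)/def2-SVP in the gas phase, energies are told in electronic energy and a barrier is measured from the separated molecules, save where something else is named. The overall balance of the step is a reaction energy of -5.9 kcal/mol at ωB97M-V/def2-TZVP//B3LYP-D3(BJ)/def2-SVP in the gas phase, in electronic energy, between the separate, relaxed molecules of the two sides. The pass itself comes out as a 12.6 kcal/mol barrier at ωB97M-V/def2-TZVP//B3LYP-D3(BJ)/def2-SVP in the gas phase, in electronic energy, above the separated molecules. The blind forecast of 24.0 kcal/mol for the barrier in electronic energy above the separated molecules at ωB97M-V/def2-TZVP//B3LYP-D3(BJ)/def2-SVP in the gas phase was 11.4 kcal/mol too high.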